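Let us put the step on the board: `FC(F)(F)[C:1](=[NH:5])[O:7][CH2:9]/[CH:6]=[CH:8]\Br>>FC(F)(F)[C:1]([NH:5][C@@H:8](Br)[CH:6]=[CH2:9])=[O:7]`

On the left, a trifluoromethyl group sits on C1, and C1 carries N5 through a double bond and O7 through a single bond. O7 leads to the methylene end C9, C9 is joined to C6, and C6 is double-bonded to C8, which bears the bromine. We read the changes off the two sides: N5-C8 forms and O7-C9 breaks. C1-O7 rises to a double bond, N5-C1 drops to a single bond, C9-C6 rises to a double bond, and C6-C8 drops to a single bond.

The step drawn here, read from left to right, is a [3,3]-sigmatropic rearrangement of an allylic imidate to an amide (the Overman type).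

The saddle point and the minima on both sides come from optimisation at B3LYP-D3(BJ)/def2-SVP in gas phase. At the saddle point the reacting atoms form a ring of six atoms, in a chair. Every other level here is a single point on those structures. So what do we ask? How high is the barrier at the geometry's own level, what do the other levels give, and how far apart do the numbers lie?

Before any number, a convention: unless something else is named, an energy here is an electronic energy at B3LYP-D3(BJ)/def2-SVP in the gas phase and a barrier is counted from the reactant at its lowest located minimum. Our starting point is a barrier that comes to 35.3 kcal/mol above the reactant at its lowest located minimum, in electronic energy at B3LYP-D3(BJ)/def2-SVP in the gas phase. Swapping the basis set, we have a barrier that comes to 33.8 kcal/mol above the reactant at its lowest located minimum, in electronic energy at B3LYP-D3(BJ)/6-31G(d)//B3LYP-D3(BJ)/def2-SVP in the gas phase. Swapping both functional and basis set, we write down a barrier that comes to 42.2 kcal/mol above the reactant at its lowest located minimum, in electronic energy at ωB97X-D/def2-TZVP//B3LYP-D3(BJ)/def2-SVP in the gas phase.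

Now the reaction energies, taken in the same order. The geometry's own level has a reaction energy that comes to -20.8 kcal/mol between the reactant and the product, each at its lowest located minimum, in electronic energy at B3LYP-D3(BJ)/def2-SVP in the gas phase. Beside it we write a reaction energy that comes to -19.9 kcal/mol between the reactant and the product, each at its lowest located minimum, in electronic energy at B3LYP-D3(BJ)/6-31G(d)//B3LYP-D3(BJ)/def2-SVP in the gas phase. The third entry on the board is a reaction energy that comes to -18.4 kcal/mol between the reactant and the product, each at its lowest located minimum, in electronic energy at ωB97X-D/def2-TZVP//B3LYP-D3(BJ)/def2-SVP in the gas phase.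

Let us now set each barrier against the geometry's own level. For the swapped basis set, from B3LYP-D3(BJ)/def2-SVP to B3LYP-D3(BJ)/6-31G(d)//B3LYP-D3(BJ)/def2-SVP the barrier, counted from the reactant at its lowest located minimum, falls by 1.5 kcal/mol; both barriers are in electronic energy in the gas phase. For the remaining level, from B3LYP-D3(BJ)/def2-SVP to ωB97X-D/def2-TZVP//B3LYP-D3(BJ)/def2-SVP the barrier, counted from the reactant at its lowest located minimum, rises by 6.9 kcal/mol; both barriers are in electronic energy in the gas phase.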